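`Fc1cc(F)cc([C:9]2=[C:10](Cl)[C:4](=[O:7])[C:5](=[O:6])[O:1]2)c1>>[O+:6]#[C-:5].Fc1cc(F)cc([C:9](=[O:1])[C:10](Cl)=[C:4]=[O:7])c1`

`CC(C)[C:9]1=[C:10](Cl)[C:4](=[O:7])[C:5](=[O:6])[O:1]1>>CC(C)[C:9]([C:10](Cl)=[C:4]=[O:7])=[O:1].[C-:5]#[O+:6]`

Read from left to right, both reactions drawn here are of one class: each is a loss of carbon monoxide from a furan-2,3-dione to an alpha-oxoketene.

The two structures differ at one position: C9 carries a 3,5-difluorophenyl group in the 3,5-difluorophenyl member and an isopropyl group in the isopropyl member. Each reactant is a five-membered ring of O1, C9, C10, C4 and C5, with a double bond between C9 and C10 and a chlorine on C10. C4 bears the carbonyl oxygen O7. C5 bears the carbonyl oxygen O6 and is bonded to the ring oxygen O1. In both reactions two bonds break, O1-C5 and C5-C4, and no bond forms between atoms that were apart. These two breaks open the ring and release C5 with O6 as carbon monoxide, in which C5-O6 rises to a triple bond. The other product is an open chain running through O1, C9, C10, C4 and O7. In this chain O1-C9 rises to a double bond, which makes C9 a ketone carbon. C10-C9 drops to a single bond, and C4-C10 rises to a double bond, which gives the ketene unit, with the chlorine on C10. The varied group is attached to C9 in reactant and product alike. C9 loses no neighbour and gains none. It is bonded directly to O1, one end of the breaking O1-C5 bond, which places the group next to the atoms that lose a bond. In the 3,5-difluorophenyl member, the two fluorines lie further off, on the aryl ring.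

The barriers are given at B3LYP-D3(BJ)/def2-SVP, in the gas phase, all of them; both kinds of energy rest on the geometries computed at B3LYP-D3(BJ)/def2-SVP, and the harmonic frequencies are computed there too; two barriers that lie 1.0 kcal/mol or less apart count as too close to call; a barrier means, for both members, the height above the reactant at its lowest located minimum; to get the zero-point-corrected energy, the harmonic vibrations' zero-point energy is added to the electronic energy.

In electronic energy the barrier is 34.6 kcal/mol for the 3,5-difluorophenyl member and 30.7 kcal/mol for the isopropyl member: the two lie 3.9 kcal/mol apart, and the isopropyl member has the lower barrier.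

The barriers in the zero-point-corrected energy are 31.6 kcal/mol for the 3,5-difluorophenyl member and 27.9 kcal/mol for the isopropyl member; between the two lies a gap of 3.7 kcal/mol, the isopropyl member being the lower.

The 3,5-difluorophenyl member's barrier moves by -3.0 kcal/mol from electronic energy to the zero-point-corrected energy, the isopropyl member's by -2.8 kcal/mol; the gap, the isopropyl member's barrier less the 3,5-difluorophenyl member's, goes from -3.9 kcal/mol to -3.7 kcal/mol: a move of 0.2 kcal/mol.

Across 345 counted pairs of 238 reactions in this class, a gap moves by 0.1 kcal/mol in the median where a barrier moves by 2.8 kcal/mol (sizes alone), and by 0.2 kcal/mol or less in eight pairs of ten; where the gap is called in electronic energy, in 196 pairs, the order holds in the zero-point-corrected energy in 191, turns in none and is too close to call in 5; this pair is among those counted.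

As for a further pair of this class, carry the gap over from electronic energy to the zero-point-corrected energy unchanged and allow 0.2 kcal/mol, which covers eight cases of ten; a single barrier is another matter: its median move, 2.8 kcal/mol, is at least twice the gap's, 0.1 kcal/mol; the 0.2 kcal/mol comes from the spread of the gaps' moves and says nothing of the error of the harmonic treatment.

For this pair the gap's move is 0.2 kcal/mol: within the 0.2 kcal/mol that covers eight cases of ten; the isopropyl member has the lower barrier in electronic energy and in the zero-point-corrected energy alike: the order holds.

How often such an estimate holds was counted on some computed cases of the class; for further cases it may hold less often.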